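`CC[CH:6]=[C:3]=O.O=[C:4]=[CH:8]F`

Two bonds have to be made: C6-C4 and C3-C8. Nothing has to break outright. C6-C3 drops to a single bond, and C8-C4 drops to a single bond.

I look at who carries what. In the ketene `CC[CH:6]=[C:3]=O`, C6 bears the ethyl group and C3 is the carbon that also holds the oxygen. In the ketene `O=[C:4]=[CH:8]F`, C8 bears the fluorine and C4 holds the oxygen.

I join them up. C6 goes to C4, C3 goes to C8, and the ring of `CC[C@H:6]1[C:3](=O)[C@H:8](F)[C:4]1=O` runs C6, C3, C8, C4 and back to C6. That is a four-membered ring. Its two carbonyl carbons, C3 and C4, stand opposite each other, and so do C6 and C8, each still holding one hydrogen.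

The step drawn here, read from left to right, is a [2+2] cycloaddition of two ketenes to a cyclobutane-1,3-dione.

The structures are settled. Now I need the energies. How high is the saddle point? How much energy does the step give off?

Barriers are counted from the separated molecules; unless something else is named they are given in electronic energy, in the gas phase, at B3LYP-D3(BJ)/def2-SVP. I fix the geometries at B3LYP-D3(BJ)/def2-SVP: the saddle point and the minima on both sides were optimised there. Every other level below is a single point on those same geometries.

The calculation gives a barrier of 3.7 kcal/mol in electronic energy above the separated molecules at B3LYP-D3(BJ)/def2-SVP in the gas phase. The whole step comes to a reaction energy of -36.8 kcal/mol in electronic energy between the separate, relaxed molecules of the two sides at B3LYP-D3(BJ)/def2-SVP in the gas phase.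

What happens when I keep the name of the method and change the basis set? Next comes a barrier of 2.4 kcal/mol in electronic energy above the separated molecules at B3LYP-D3(BJ)/6-31G(d)//B3LYP-D3(BJ)/def2-SVP in the gas phase. Beside it stands a reaction energy of -38.5 kcal/mol in electronic energy between the separate, relaxed molecules of the two sides at B3LYP-D3(BJ)/6-31G(d)//B3LYP-D3(BJ)/def2-SVP in the gas phase. Set against B3LYP-D3(BJ)/def2-SVP, B3LYP-D3(BJ)/6-31G(d)//B3LYP-D3(BJ)/def2-SVP lowers the barrier, counted from the separated molecules, by 1.2 kcal/mol, both in electronic energy in the gas phase.

Now a level with another name altogether. What does it say? On the same geometries I find a barrier of 6.0 kcal/mol in electronic energy above the separated molecules at M06-2X/6-311+G(d,p)//B3LYP-D3(BJ)/def2-SVP in the gas phase. The whole step ends with a reaction energy of -36.1 kcal/mol in electronic energy between the separate, relaxed molecules of the two sides at M06-2X/6-311+G(d,p)//B3LYP-D3(BJ)/def2-SVP in the gas phase. Set against B3LYP-D3(BJ)/def2-SVP, M06-2X/6-311+G(d,p)//B3LYP-D3(BJ)/def2-SVP raises the barrier, counted from the separated molecules, by 2.3 kcal/mol, both in electronic energy in the gas phase.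

One level remains, and I take the same three questions to it: barrier, reaction energy, shift. Here I get a barrier of 1.8 kcal/mol in electronic energy above the separated molecules at PBE0-D3(BJ)/def2-TZVP//B3LYP-D3(BJ)/def2-SVP in the gas phase. For the whole step I get a reaction energy of -39.9 kcal/mol in electronic energy between the separate, relaxed molecules of the two sides at PBE0-D3(BJ)/def2-TZVP//B3LYP-D3(BJ)/def2-SVP in the gas phase. Set against B3LYP-D3(BJ)/def2-SVP, PBE0-D3(BJ)/def2-TZVP//B3LYP-D3(BJ)/def2-SVP lowers the barrier, counted from the separated molecules, by 1.9 kcal/mol, both in electronic energy in the gas phase.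

One more barrier remains. How high is it? Last comes a barrier of 5.4 kcal/mol in electronic energy above the complex of the two partners at PBE0-D3(BJ)/def2-TZVP//B3LYP-D3(BJ)/def2-SVP in the gas phase.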